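`CN(C)C(=O)[C:3]1=[C:7](C(F)(F)F)[CH2:8][N:9]=[N:6][CH2:2]1`

The reactant ring has six members: the methylene carbons C2 and C8, each bonded to one nitrogen of the double bond N6-N9, and the alkene carbons C3 and C7. C3 carries the dimethylamide group and stands next to C2. C7 carries the trifluoromethyl group and stands next to C8. The step as drawn is `CN(C)C(=O)[C:3]1=[C:7](C(F)(F)F)[CH2:8][N:9]=[N:6][CH2:2]1>>CN(C)C(=O)[C:3]([C:7](C(F)(F)F)=[CH2:8])=[CH2:2].[N:9]#[N:6]`. The step drawn here, read from left to right, is a retro-Diels-Alder loss of dinitrogen from a 3,6-dihydropyridazine to a diene. Read from the drawing, C8-N9 and C2-N6 break. C8-C7 and C3-C2 each rise to a double bond, C7-C3 drops to a single bond, and N6-N9 rises to a triple bond. The dimethylamide and trifluoromethyl groups stay on C3 and C7, the two inner carbons of the diene.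

The saddle point and the minima on both sides were optimised at B3LYP-D3(BJ)/def2-SVP, and every other level here is a single point on those geometries. The level is B3LYP-D3(BJ)/def2-SVP in the gas phase and the energies are given in electronic energy, unless something else is named; a barrier is counted from the reactant at its lowest located minimum. Two questions stay open. How far does the barrier of this step differ from level to level, and how high is it at each? What reaction energy goes with each level?

Four single-point levels are taken in turn, as two pairs that each share a functional and differ in basis set. Beginning with the first pair, going from B3LYP-D3(BJ)/def2-SVP to M06-2X/6-31G(d)//B3LYP-D3(BJ)/def2-SVP, in electronic energy in the gas phase, raises the barrier, counted from the reactant at its lowest located minimum, by 1.8 kcal/mol. For its partner with the other basis set, going from B3LYP-D3(BJ)/def2-SVP to M06-2X/def2-TZVP//B3LYP-D3(BJ)/def2-SVP, in electronic energy in the gas phase, raises the barrier, counted from the reactant at its lowest located minimum, by 1.4 kcal/mol. The second pair opens on a new functional, and going from B3LYP-D3(BJ)/def2-SVP to ωB97X-D/def2-SVP//B3LYP-D3(BJ)/def2-SVP, in electronic energy in the gas phase, raises the barrier, counted from the reactant at its lowest located minimum, by 5.9 kcal/mol. For the partner of that level, going from B3LYP-D3(BJ)/def2-SVP to ωB97X-D/def2-TZVP//B3LYP-D3(BJ)/def2-SVP, in electronic energy in the gas phase, raises the barrier, counted from the reactant at its lowest located minimum, by 4.1 kcal/mol. The barriers themselves come in the same order of levels. Keeping the structures of the saddle point and of the minima on both sides as B3LYP-D3(BJ)/def2-SVP gave them, the barrier in electronic energy above the reactant at its lowest located minimum in the gas phase is 11.3 kcal/mol at B3LYP-D3(BJ)/def2-SVP, 13.1 kcal/mol at M06-2X/6-31G(d), 12.7 kcal/mol at M06-2X/def2-TZVP, 17.2 kcal/mol at ωB97X-D/def2-SVP and 15.4 kcal/mol at ωB97X-D/def2-TZVP.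

The remaining question concerns the two ends of the step, the reactant ring on one side and the diene with dinitrogen on the other. For these two ends the calculation gives a -28.7 kcal/mol reaction energy in electronic energy between the separate, relaxed molecules of the two sides at B3LYP-D3(BJ)/def2-SVP in the gas phase. The first pair of single points has a -29.8 kcal/mol reaction energy in electronic energy between the separate, relaxed molecules of the two sides at M06-2X/6-31G(d)//B3LYP-D3(BJ)/def2-SVP in the gas phase and a -35.4 kcal/mol reaction energy in electronic energy between the separate, relaxed molecules of the two sides at M06-2X/def2-TZVP//B3LYP-D3(BJ)/def2-SVP in the gas phase. The second pair has a -26.3 kcal/mol reaction energy in electronic energy between the separate, relaxed molecules of the two sides at ωB97X-D/def2-SVP//B3LYP-D3(BJ)/def2-SVP in the gas phase and a -31.7 kcal/mol reaction energy in electronic energy between the separate, relaxed molecules of the two sides at ωB97X-D/def2-TZVP//B3LYP-D3(BJ)/def2-SVP in the gas phase.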